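The ring of atoms in which the bonds change is read from the reaction as drawn: `O=C[C:1]([CH:6]=[CH2:3])=[CH2:5].C[C:8](c1ccco1)=[S:7]>>C[C@@:8]1(c2ccco2)[CH2:3][CH:6]=[C:1](C=O)[CH2:5][S:7]1`. The step drawn here, read from left to right, is a hetero-Diels-Alder reaction of a diene with a thiocarbonyl compound. At the saddle point six reacting atoms, C3, C6, C1, C5, S7 and C8, form that ring, and the transition state is exo. The diene `[CH2:3]=[CH:6][C:1](=[CH2:5])C=O` is an open chain of four carbons, C3, C6, C1 and C5, with the double bonds C3-C6 and C1-C5 joined by the single bond C6-C1. C3 and C5 are methylene ends, C6 bears one hydrogen, and C1 bears a formyl group. The thiocarbonyl compound `C[C:8](=[S:7])c1ccco1` is a thioketone: its carbon C8 is double-bonded to the sulfur S7 and bears a methyl group and a furan ring, attached through the ring carbon next to the ring oxygen. The methylene end C3 bonds to C8 and the methylene end C5 bonds to S7, and C3-C8 and C5-S7 are the two new bonds. C3-C6, C1-C5 and C8-S7 each drop to a single bond, and C6-C1 rises to a double bond. The product `C[C@@:8]1(c2ccco2)[CH2:3][CH:6]=[C:1](C=O)[CH2:5][S:7]1` has a new six-membered ring of five carbons and one sulfur, in which C8 is a stereocentre bearing the methyl group, the furan ring, S7 and C3. One level throughout, B3LYP-D3(BJ)/def2-SVP, geometries and harmonic frequencies included; 298.15 K, ideal gases at 1 atm each; in this class two molecules meet at the saddle point; each barrier is taken from the separated molecules. The Gibbs free energy of activation is the electronic barrier plus the changes in zero-point energy and thermal enthalpy, plus the entropy term, which is minus the temperature times the change in entropy. On this step a correction of +14.7 kcal/mol links the electronic barrier, 3.0 kcal/mol, to the barrier in free energy, 17.7 kcal/mol. +14.1 kcal/mol is the entropy term by itself: where two molecules moved and turned freely, one unit does so at the saddle point, and the rest has become vibration. Four in five corrections among 148 counted steps of this class fall between +13.8 kcal/mol and +15.8 kcal/mol; the median is +14.7 kcal/mol; the step told here lies inside that range. To estimate a further step of this class, add 14.7 kcal/mol to its electronic barrier and expect to be within 1.1 kcal/mol, as for at least four in five counted steps. Here: 17.7 kcal/mol by the sum, 17.7 kcal/mol by the calculation: 0.0 kcal/mol apart, inside the margin. On the same geometries the more reliable ωB97M-V/def2-TZVP gives this step an electronic barrier of 10.8 kcal/mol.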